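Read the groups on and next to the reacting atoms off the step as you see it drawn: `C[C:4](C)=[C:9](N)N=[C:5](N)[NH2:2]>>C[C:4](C)([C@:9]1(N)N=[C:5]1N)[NH2:2]`. In this step, as in every member of its class, a carbon-carbon bond forms, a carbon-nitrogen bond forms, a carbon-nitrogen bond breaks and a carbon-carbon double bond becomes a single bond; the members are steps that start from one molecule, all from two public data sets and recomputed here. Of a structure only the changing bonds, and which of them have an atom in common, decide on membership; 10 non-hydrogen atoms is the largest member's size. What does the reactant hold, then? You have one open chain of atoms. C4 carries two methyl groups and is double-bonded to C9. C9 carries an amino group and an unlabelled nitrogen, and that nitrogen is double-bonded to C5. What sits on C5? Two amino groups, and one of them is N2. Which bonds change between these atoms? C9-C5 forms, C5-N2 breaks, C4-N2 forms, and C9-C4 drops to a single bond. Where do you find the four reacting atoms at the saddle point? C4, C9, C5 and N2 form a ring of four atoms there. And what is new in the product? You now see a ring of three atoms, made of C9, C5 and the unlabelled nitrogen. C4 bears N2 as an amino group beside its two methyl groups, C9 bears its amino group as a ring atom, and C5 bears one amino group. Electronic energies in the gas phase, barriers from the minimum at the reactant end of the path; both levels on geometries from B3LYP-D3(BJ)/def2-SVP. 98.3 kcal/mol at B3LYP-D3(BJ)/def2-SVP, 95.8 kcal/mol at ωB97M-V/def2-TZVP: this step's barrier moves by -2.5 kcal/mol between the two. For that change the class's median is -1.7 kcal/mol over 182 steps computed alike; eight of ten lie between -3.8 kcal/mol and +2.4 kcal/mol; this step lies inside that span. A median move of -1.7 kcal/mol is less than the scatter around it: the allowance counts for more than the median; take the barrier at B3LYP-D3(BJ)/def2-SVP of a next step computed alike and add the median of its class; the barrier at ωB97M-V/def2-TZVP should lie within 4.1 kcal/mol of that: eight of ten or more of the counted steps lay inside. Taken as it is, this step's barrier at B3LYP-D3(BJ)/def2-SVP misses the one at ωB97M-V/def2-TZVP by 2.5 kcal/mol; with the median added it reads 96.6 kcal/mol and misses by 0.8 kcal/mol: within the allowance. This step belongs to the 182 steps counted.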